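Which bonds have to be made and broken in `[BH3-:7][NH3+:1].C/[N:4]=[CH:8]/C1CCC1>>[BH2:7][NH2:1].C[NH:4][CH2:8]C1CCC1`, and how high is its barrier by two kinds of calculation?

As drawn, from left to right, this step is a transfer of two hydrogens from an amine borane to an imine.

H1-N4 forms, H7-C8 forms, H1-N1 breaks, B7-H7 breaks, and C8-N4 drops to a single bond. Two bonds form and two break, and each of these four bonds holds a hydrogen atom. `[BH3-:7][NH3+:1]` is the amine borane: B7 and N1 are joined by a single bond, and each of the two atoms bears three hydrogens. B7 carries a formal negative charge and N1 a formal positive charge. H1 is one of the three hydrogens on N1, and H7 is one of the three on B7. `C/[N:4]=[CH:8]/C1CCC1` is the imine, with a double bond between N4 and C8. N4 bears a methyl group and no hydrogen. C8 bears one hydrogen and a cyclobutyl group, whose ring has four carbon atoms and is attached to C8 through one of them. The drawing places the methyl group and the cyclobutyl group on opposite sides of the double bond. No bond of the ring or of the methyl group changes. The nitrogen-bound H1 ends on the nitrogen of the imine, and the boron-bound H7 ends on its carbon. In the product `C[NH:4][CH2:8]C1CCC1`, a secondary amine, N4 now bears the former H1, the methyl group and C8, while C8 bears the former H7, its original hydrogen and the cyclobutyl group. The other product, `[BH2:7][NH2:1]`, has two hydrogens on B7 and two on N1, and it is drawn without formal charges.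

Counted from the separated molecules: electronic energies, gas phase, geometries from B3LYP-D3(BJ)/def2-SVP throughout. 4.6 kcal/mol at B3LYP-D3(BJ)/def2-SVP, 11.4 kcal/mol at ωB97M-V/def2-TZVP: this step's barrier moves by +6.8 kcal/mol between the two. Its class, 44 steps computed alike, has a median of +7.1 kcal/mol for that change, with eight of ten from +6.5 kcal/mol to +8.5 kcal/mol: this step lies inside that span. A next step of this class computed alike: its barrier at B3LYP-D3(BJ)/def2-SVP plus the class's median, give or take 1.4 kcal/mol, is what to expect at ωB97M-V/def2-TZVP: it held in eight of ten or more of these steps. This step's own sum, 11.7 kcal/mol, misses its barrier at ωB97M-V/def2-TZVP by 0.3 kcal/mol: within the allowance.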